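The bonds to make in `C/[CH:1]=[CH:3]/[CH:8]=[CH2:2].CC[C:5]#[C:4]C(=O)C(F)(F)F>>CC[C:5]1=[C:4](C(=O)C(F)(F)F)[C@@H:1](C)[CH:3]=[CH:8][CH2:2]1` are C2-C5 and C1-C4. That is two new bonds, and I find no bond that breaks outright. I commit to the rest from the drawing. C2-C8 drops to a single bond. C3-C1 drops to a single bond. C8-C3 rises to a double bond. C5-C4 drops from triple to double. C1 carries the methyl group, C5 the ethyl group and C4 the trifluoromethyl ketone group. In the product, C1, C3, C8, C2, C5 and C4 make a six-membered ring.

The step drawn here, read from left to right, is a Diels-Alder reaction with an alkyne as the dienophile. Turning an acyl group about its bond to the alkyne carbon can give more than one saddle point, and only one of them is given here, so its barrier is not shown to be the lowest; a check of eight reactions of amide, aldehyde, trifluoromethyl ketone and diester alkynes (b3lyp-d3bj with def2-svp, up to five starts each) found two to four, the two lowest about the same in height on six, close on two.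

At the saddle point the reacting atoms form a ring of six atoms. I take that saddle point and the minima on both sides as optimised at B3LYP-D3(BJ)/def2-SVP. Every other level is a single point on those geometries. How high is the barrier at each level? What is the reaction energy at each? How far does each barrier stand from that of the geometry's own level?

The setting, unless another is named: electronic energy, B3LYP-D3(BJ)/def2-SVP, the gas phase, with a barrier measured from the separated molecules. I begin with the geometry's own level, where the step has a barrier of 7.6 kcal/mol above the separated molecules, in electronic energy at B3LYP-D3(BJ)/def2-SVP in the gas phase. The next single point brings a barrier of 6.5 kcal/mol above the separated molecules, in electronic energy at PBE0-D3(BJ)/def2-SVP//B3LYP-D3(BJ)/def2-SVP in the gas phase. Now I turn to another functional and find a barrier of 12.5 kcal/mol above the separated molecules, in electronic energy at ωB97X-D/def2-SVP//B3LYP-D3(BJ)/def2-SVP in the gas phase. Then I take up the pair of basis sets with one functional, starting from a barrier of 11.8 kcal/mol above the separated molecules, in electronic energy at M06-2X/6-31G(d)//B3LYP-D3(BJ)/def2-SVP in the gas phase. Its partner has a barrier of 15.2 kcal/mol above the separated molecules, in electronic energy at M06-2X/def2-TZVP//B3LYP-D3(BJ)/def2-SVP in the gas phase. The last level brings a barrier of 15.9 kcal/mol above the separated molecules, in electronic energy at ωB97M-V/def2-TZVP//B3LYP-D3(BJ)/def2-SVP in the gas phase.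

Now the two ends of the step, in the same order of levels. The geometry's own level has a -62.4 kcal/mol reaction energy between the separate, relaxed molecules of the two sides, in electronic energy at B3LYP-D3(BJ)/def2-SVP in the gas phase. Next comes a -71.8 kcal/mol reaction energy between the separate, relaxed molecules of the two sides, in electronic energy at PBE0-D3(BJ)/def2-SVP//B3LYP-D3(BJ)/def2-SVP in the gas phase. Then I note a -68.6 kcal/mol reaction energy between the separate, relaxed molecules of the two sides, in electronic energy at ωB97X-D/def2-SVP//B3LYP-D3(BJ)/def2-SVP in the gas phase. The pair of basis sets brings a -66.1 kcal/mol reaction energy between the separate, relaxed molecules of the two sides, in electronic energy at M06-2X/6-31G(d)//B3LYP-D3(BJ)/def2-SVP in the gas phase. Its partner has a -57.7 kcal/mol reaction energy between the separate, relaxed molecules of the two sides, in electronic energy at M06-2X/def2-TZVP//B3LYP-D3(BJ)/def2-SVP in the gas phase. The last level has a -60.9 kcal/mol reaction energy between the separate, relaxed molecules of the two sides, in electronic energy at ωB97M-V/def2-TZVP//B3LYP-D3(BJ)/def2-SVP in the gas phase.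

Now I set the barriers against the geometry's own level, keeping the order. From B3LYP-D3(BJ)/def2-SVP to ωB97X-D/def2-SVP//B3LYP-D3(BJ)/def2-SVP the barrier, counted from the separated molecules, rises by 4.9 kcal/mol; both barriers are in electronic energy in the gas phase. I move on to the pair of basis sets. From B3LYP-D3(BJ)/def2-SVP to M06-2X/6-31G(d)//B3LYP-D3(BJ)/def2-SVP the barrier, counted from the separated molecules, rises by 4.2 kcal/mol; both barriers are in electronic energy in the gas phase. Its partner comes next. From B3LYP-D3(BJ)/def2-SVP to M06-2X/def2-TZVP//B3LYP-D3(BJ)/def2-SVP the barrier, counted from the separated molecules, rises by 7.6 kcal/mol; both barriers are in electronic energy in the gas phase. One level remains. From B3LYP-D3(BJ)/def2-SVP to ωB97M-V/def2-TZVP//B3LYP-D3(BJ)/def2-SVP the barrier, counted from the separated molecules, rises by 8.3 kcal/mol; both barriers are in electronic energy in the gas phase.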